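At the reactant end of the path, before any bond has started to change, two molecules stand opposite each other, and the whole step as drawn runs `COC(=O)[N-:5]/[N+:3](C)=[N:8]/C.C[C:1]#[CH:4]>>COC(=O)[N:5]1[N:3](C)[N:8](C)[CH:4]=[C:1]1C`.

The step drawn here, read from left to right, is a 1,3-dipolar cycloaddition of an azimine to an alkyne.

What is the first molecule? `COC(=O)[N-:5]/[N+:3](C)=[N:8]/C` holds a chain of three nitrogen atoms, N5, N3 and N8. N5 carries a formal negative charge and is joined to N3 by a single bond. N3 carries a formal positive charge and is joined to N8 by a double bond.

What sits on that chain? N5 bears a methoxycarbonyl group, attached through its carbonyl carbon. N3 bears a methyl group, and N8 bears another. None of the three nitrogen atoms carries a hydrogen.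

What is the second molecule? `C[C:1]#[CH:4]` is propyne, with a triple bond between C1 and C4. C1 is the inner carbon of that bond and bears a methyl group. C4 is the terminal carbon and bears a hydrogen.

Which bonds form? There are two. N8-C4 is a new bond, and it joins the methyl-bearing nitrogen at one end of the chain to the hydrogen-bearing carbon. N5-C1 is a new bond, and it joins the nitrogen with the methoxycarbonyl group to the methyl-bearing carbon. As drawn, no bond breaks.

What do the reacting atoms carry beside each new bond? On N5-C1 the methoxycarbonyl group stands at the nitrogen and a methyl group at the carbon. On N8-C4 a methyl group stands at the nitrogen and a hydrogen at the carbon. The methyl group on N3 stands next to both N5 and N8.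

What becomes of the bonds already there? N8-N3 drops to a single bond. C4-C1 drops to a double bond. N3-N5 is drawn as a single bond on both sides of the arrow. The formal charges on N5 and N3 are gone from the drawn product.

What does the product look like? In `COC(=O)[N:5]1[N:3](C)[N:8](C)[CH:4]=[C:1]1C` a ring runs from N5 through N3, N8, C4 and C1 back to N5, and each of these atoms still bears the group it brought along.

What do the reacting atoms make on the way there? At the saddle point they form a ring of five atoms.

At B3LYP-D3(BJ)/def2-SVP in the gas phase: electronic energies, counted from the complex of the two partners; a bond's progress is the share made of its change in Wiberg bond order between the path's two ends.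

This step's barrier is 15.5 kcal/mol and its reaction energy -47.6 kcal/mol.

At the saddle point N8-C4 measures 2.09 Å (bond order 0.36) and N5-C1 measures 2.28 Å (bond order 0.26).

At the saddle point the two forming bonds have come 29% of their way on the mean; its class, 158 steps computed alike, has a median of 30%, with eight of ten from 28% to 32%: this step lies at the lower edge of that span, within a point of its end.

These steps split at their median reaction energy, -51.5 kcal/mol: the more downhill half has its saddle points at a median of 29%, the other half at 30%: within a point of each other: in this class the two halves do not part; this step is of the less downhill half.

Its class beside two others computed alike, in the order of their median reaction energies; each gives that median and the median of how far the bonds have come at the saddle points: this step's class, 158 steps: -51.5 kcal/mol, 30%; a [3,3]-sigmatropic rearrangement of an allylic cyanate or thiocyanate to an isocyanate or isothiocyanate, 162 steps: -29.8 kcal/mol, 38%; a Diels-Alder reaction of an azine with an alkene, 210 steps: -7.0 kcal/mol, 42%.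

In this step's class the bonds have come within 2 points of the class's median in eight of ten or more of the steps: so much to allow for on a next step of the class. At the more reliable ωB97M-V/def2-TZVP the median reaction energy for the Diels-Alder reaction of an azine with an alkene would be about -13 kcal/mol in place of -7.0 kcal/mol.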